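`N[C:6](N)=[CH:3]C[NH:7][C:1](=O)O`

Four atoms make up the ring in which the bonds change at the saddle point: C1, C6, C3 and N7. The step as drawn is `N[C:6](N)=[CH:3]C[NH:7][C:1](=O)O>>N[C:6](N)([C:1](=O)O)[CH:3]1C[NH:7]1`. In this step, as in every member of its class, a carbon-carbon bond forms, a carbon-nitrogen bond forms, a carbon-nitrogen bond breaks and a carbon-carbon double bond becomes a single bond; the members are steps that start from one molecule, all from two public data sets and recomputed here. The class takes in which changing bonds share an atom and leaves out all else in a structure; in size the members go up to 10 non-hydrogen atoms.

What is the reactant? It is a carbamic acid in which N7 bears one hydrogen and the carboxyl carbon C1, with its carbonyl oxygen and its hydroxyl group. N7 is also bonded to a methylene carbon, and that carbon to C3. C3 carries one hydrogen and stands in a double bond to C6, and C6 bears two amino groups.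

Which bonds change, and between which atoms? C1 is bonded to N7 in the reactant and to C6 in the product: N7-C1 breaks and C1-C6 forms. On the nitrogen, the new bond N7-C3 forms. C6-C3 drops to a single bond.

What is new in the product? It holds a three-membered ring of C3, the methylene carbon and N7, an aziridine. In that ring N7 bears one hydrogen and C3 bears one hydrogen and C6. Outside the ring, C6 now carries four single bonds: to its two amino groups, to C3 and to the carboxyl carbon C1.

Measured from the minimum at the reactant end of the path, the two barriers share one level, B3LYP-D3(BJ)/def2-SVP in the gas phase, which also gave geometries and harmonic frequencies; in this class one molecule passes through the saddle point. To the electronic barrier is added the change in zero-point energy, the energy that a molecule's vibrations keep even at absolute zero. The electronic barrier of this step, 84.4 kcal/mol, becomes 82.3 kcal/mol with zero-point energy: the correction amounts to -2.1 kcal/mol.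

180 of this class's steps give a median correction of -2.0 kcal/mol; their middle four fifths span -3.8 kcal/mol to -1.2 kcal/mol; the step told here lies inside that range. With 2.0 kcal/mol taken off, the electronic barrier met the barrier with zero-point energy within 1.8 kcal/mol in at least four of five counted steps; the same serves for a further step of the class. Checked on this step itself: 82.4 kcal/mol from the rule, 82.3 kcal/mol from the calculation, a distance of 0.1 kcal/mol, inside the margin.

How often such an estimate holds was counted on some computed cases of the class; for further cases it may hold less often.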